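`Cl[C:7]#[N+:2][O-:3].FC(F)(F)[N:6]=[CH2:1]>>FC(F)(F)[N:6]1[C:7](Cl)=[N:2][O:3][CH2:1]1`

`[CH:7]#[N+:2][O-:3].FC(F)(F)[N:6]=[CH2:1]>>FC(F)(F)[N:6]1[CH:7]=[N:2][O:3][CH2:1]1`

The two reactions shown share their class: either one, taken from left to right as drawn, is a 1,3-dipolar cycloaddition of a nitrile oxide to an imine.

The chloro member and the hydrogen member have the same imine on the left-hand side: N6 carries the trifluoromethyl group and stands in a double bond to the methylene carbon C1. Its partner there is a nitrile oxide in which C7 is triply bonded to N2 and N2 is bonded to O3, with a formal positive charge on N2 and a formal negative charge on O3. The right-hand side of each reaction is one neutral molecule, a ring of five atoms in the sequence N6, C7, N2, O3, C1. For both reactions, two bonds form: C7-N6 and O3-C1. N6-C1 drops to a single bond. C7-N2 is a triple bond on the left-hand side and a double bond on the right-hand side. No pair of bonded atoms comes apart, and the two formal charges are gone from the right-hand side. The one group that is changed stands on C7: the chloro member has a chlorine atom there, the hydrogen member a hydrogen atom. On each side of each reaction, this group sits on C7, itself an atom whose bonds change.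

Reactants and products keep their gas-phase structures, and the solvent model is applied to these in a single-point calculation; right-hand side less left-hand side, taken between the separate, relaxed molecules of the two sides: that is either member's reaction energy; neither the kind of energy nor the level changes: each number is an electronic reaction energy at B3LYP-D3(BJ)/def2-SVP; a difference of 1.0 kcal/mol or less is too close to call; above that, the lower reaction energy is the more negative or less positive one.

Taken in the gas phase, the reaction energy is -45.7 kcal/mol in the chloro member's case and -39.9 kcal/mol in the hydrogen member's: the chloro member is lower in reaction energy by 5.8 kcal/mol.

In a conductor-like polarizable continuum model of toluene, -44.7 kcal/mol is computed as the reaction energy of the chloro member, -38.9 kcal/mol as that of the hydrogen member; the chloro member's reaction energy is the lower of the two, by 5.8 kcal/mol.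

The difference, the hydrogen member's reaction energy less the chloro member's, is itself a reaction energy: that of a formal exchange, the hydrogen member's reaction run forwards and the chloro member's run backwards.

From the gas phase to the conductor-like model of toluene, +1.0 kcal/mol is the shift of the chloro member's reaction energy and +1.0 kcal/mol that of the hydrogen member's: the difference stays at +5.8 kcal/mol, the same to the tenth.

For 79 pairs from 66 reactions of the class, signs aside, the median is 0.4 kcal/mol for a reaction energy's shift and 0.4 kcal/mol for a difference's change, and 0.8 kcal/mol bounds the change in eight pairs out of ten; 66 pairs can be ranked in the gas phase, and in the conductor-like model of toluene the ranking is unchanged in 65, reversed in none and lost, as too close, in 1; this pair is part of that count.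

In the case of one more pair from this class, carry the difference in the gas phase over unchanged; eight times out of ten the difference in the conductor-like model of toluene lies within 0.8 kcal/mol of that; the ranking is kept in 65 of 66 ranked pairs; in this class one reaction energy alone shifts no more than a difference changes: 0.4 kcal/mol against 0.4 kcal/mol in the median; what is measured is the change of medium, not the error of the continuum model.

In this pair the difference is the same to the tenth at both settings, within the rule's 0.8 kcal/mol; the chloro member stays the lower member, in the gas phase and in the conductor-like model of toluene.

How often such an estimate holds was counted on some computed cases of the class; for further cases it may hold less often.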